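Bonds to settle, read off `CC(=O)Oc1cc[n:7]cc1.C[C:4](=[O:2])[O:1][OH:9]>>CC(=O)Oc1cc[n+:7]([O-:9])cc1.C[C:4]([OH:2])=[O:1]`: N7-O9 and H9-O2 form, O9-H9 and O9-O1 break. As drawn, from left to right, this step is an oxidation of a pyridine at nitrogen to its N-oxide by a peracid.

Start with the pyridine, `CC(=O)Oc1cc[n:7]cc1`. Its six-membered ring holds five carbons and one nitrogen, N7. The ring carbon three bonds from N7, either way round, carries an oxygen, and that oxygen carries an acetyl group, which makes this substituent an acetate ester. N7 has two ring carbons as neighbours, no hydrogen and no formal charge as drawn. Both of those neighbouring carbons carry only a hydrogen beyond the ring.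

Now the peracid, `C[C:4](=[O:2])[O:1][OH:9]`. A methyl group sits on C4, and C4 has a double bond to O2 and a single bond to O1. O1 is joined to O9, and O9 carries H9, so the chain reads C4, O1, O9, H9, with two oxygens in a row. O9 has exactly two neighbours here, O1 and H9, and it loses both of them in this step. Its one new partner is N7, from the other molecule. H9 finds its new partner in the same molecule, at O2. C4-O2 drops to a single bond. O1-C4 rises to a double bond.

New in `CC(=O)Oc1cc[n+:7]([O-:9])cc1`: N7 now bears O9, with a formal plus charge on N7 and a formal minus charge on O9. The other product, `C[C:4](=[O:1])[OH:2]`, is a carboxylic acid, with O1 as its carbonyl oxygen and O2 as its hydroxyl oxygen.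

The class here is one where two molecules meet at the saddle point; the barriers stand above the separated molecules, and B3LYP-D3(BJ)/def2-SVP supplied energies, geometries and harmonic frequencies, for ideal gases at 298.15 K, 1 atm each. Zero-point energy, thermal enthalpy and entropy all change on the way up; the first two changes, and minus the temperature times the third, make the electronic barrier a free energy of activation. This step's barrier goes from 12.6 kcal/mol in electronic energy to 21.6 kcal/mol in free energy: by +9.0 kcal/mol. The entropy term alone comes to +9.3 kcal/mol: at the saddle point two molecules move as one unit, and free motion has turned into vibration. In the 58 steps counted for this class the median correction is +10.2 kcal/mol, four in five from +9.7 kcal/mol to +12.4 kcal/mol; this step's correction lies under that range. Adding 10.2 kcal/mol to the electronic barrier of each of these steps gave the one in free energy to within 2.2 kcal/mol in at least four cases in five: the margin to keep. Here: 12.6 kcal/mol plus 10.2 kcal/mol makes 22.8 kcal/mol, against 21.6 kcal/mol computed: 1.2 kcal/mol apart, inside the margin; the margin is the longer of that range's two sides from the median, so a step beyond the end nearer the median can still lie inside it.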